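`C[S@@:3](=[O:8])[S:9][CH2:4]c1cccc(F)c1`

The ring in which the bonds change has five atoms: H4, C4, S9, S3 and O8. The reaction as drawn places them: `C[S@@:3](=[O:8])[S:9][CH2:4]c1cccc(F)c1>>C[S:3][OH:8].Fc1cccc([CH:4]=[S:9])c1`. S3 carries a methyl group, O8 and S9. S9 is bonded to C4, which holds H4 and the fluorine-bearing ring.

What changes around that ring? The H4-O8 bond forms. The H4-C4 bond breaks, and S9-S3 breaks as well. C4-S9 rises to a double bond, and S3-O8 drops to a single bond. As drawn, from left to right, this step is a syn elimination of a thiosulfinate over five centres, giving a thiocarbonyl compound and a sulfenic acid.

How high is the barrier of this step? One saddle point can be quoted with several correct numbers, so two further questions stand behind this one: which kind of energy is meant, and from which zero is it counted? The level is ωB97M-V/def2-TZVP//B3LYP-D3(BJ)/def2-SVP in the gas phase, the energies are given in electronic energy and a barrier is counted from the reactant at its lowest located minimum, unless something else is named. On that footing the calculation finds a barrier that comes to 25.8 kcal/mol in electronic energy above the reactant at its lowest located minimum at ωB97M-V/def2-TZVP//B3LYP-D3(BJ)/def2-SVP in the gas phase.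

What happens to that number as the kind of energy changes? Zero-point energy comes in next, and the saddle point then has a barrier that comes to 22.2 kcal/mol in electronic energy with zero-point energy above the reactant at its lowest located minimum at ωB97M-V/def2-TZVP//B3LYP-D3(BJ)/def2-SVP in the gas phase. Told as a shift, the barrier, counted from the reactant at its lowest located minimum, falls by 3.6 kcal/mol when electronic energy with zero-point energy takes the place of electronic energy at B3LYP-D3(BJ)/def2-SVP in the gas phase.

Enthalpy is the next kind, and here the saddle point has a barrier that comes to 22.0 kcal/mol in enthalpy above the reactant at its lowest located minimum at ωB97M-V/def2-TZVP//B3LYP-D3(BJ)/def2-SVP in the gas phase. As a shift, the barrier, counted from the reactant at its lowest located minimum, falls by 3.8 kcal/mol when enthalpy takes the place of electronic energy at B3LYP-D3(BJ)/def2-SVP in the gas phase.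

Free energy comes after that, and the calculation has a barrier that comes to 22.1 kcal/mol in free energy (harmonic, 1 atm) above the reactant at its lowest located minimum at ωB97M-V/def2-TZVP//B3LYP-D3(BJ)/def2-SVP in the gas phase.

What about the soft vibrations? The treatment of low modes after Grimme gives each vibration an entropy between that of a harmonic oscillator and that of a free rotor, closer to the rotor the softer the vibration, while zero-point energy and enthalpy stay harmonic. Treated in this way, the saddle point has a barrier that comes to 22.2 kcal/mol in free energy (low modes after Grimme, 1 atm) above the reactant at its lowest located minimum at ωB97M-V/def2-TZVP//B3LYP-D3(BJ)/def2-SVP in the gas phase.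

And the standard state? With the harmonic treatment, the other standard state gives a barrier that comes to 22.1 kcal/mol in free energy (harmonic, 1 M) above the reactant at its lowest located minimum at ωB97M-V/def2-TZVP//B3LYP-D3(BJ)/def2-SVP in the gas phase. With the soft vibrations treated as above, the calculation has a barrier that comes to 22.2 kcal/mol in free energy (low modes after Grimme, 1 M) above the reactant at its lowest located minimum at ωB97M-V/def2-TZVP//B3LYP-D3(BJ)/def2-SVP in the gas phase.

From where else can the count begin? The path has a minimum of its own at the reactant end, and this minimum is a second starting point. Counted from there, the calculation finds a barrier that comes to 24.3 kcal/mol in electronic energy above the minimum at the reactant end of the path at ωB97M-V/def2-TZVP//B3LYP-D3(BJ)/def2-SVP in the gas phase.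

Where does the step lead? It leads to two molecules, `CSO` and `Fc1cccc(C=S)c1`. The path ends with a 14.3 kcal/mol reaction energy in electronic energy between the minima at the two ends of the path at ωB97M-V/def2-TZVP//B3LYP-D3(BJ)/def2-SVP in the gas phase. It also has a 3.3 kcal/mol reaction energy in electronic energy between the minima at the two ends of the path at B3LYP-D3(BJ)/def2-SVP in the gas phase.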